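A cyano group and a phenyl group are what the drawing shows beside the reacting atoms of `N#C[C:1]1=[CH:8][C@@H:2]2[CH:11]=[C:9](c3ccccc3)[C@H:6]1[CH2:3][CH2:5]2>>N#C[c:1]1[cH:6][c:9](-c2ccccc2)[cH:11][cH:2][cH:8]1.[CH2:3]=[CH2:5]`.

As drawn, from left to right, this step is a retro-Diels-Alder loss of an alkene from a bicyclooctadiene to an arene.

Where do these groups stand? The cyano group sits on C1 and the phenyl group on C9, and both of these carbons are bonded to C6. Apart from C5, the neighbours of C2 are C8 and C11, each of which carries one hydrogen.

What is the reactant as a whole? In `N#C[C:1]1=[CH:8][C@@H:2]2[CH:11]=[C:9](c3ccccc3)[C@H:6]1[CH2:3][CH2:5]2`, C2 and C6 are the bridgeheads, each with one hydrogen. Three bridges link them: C8 and C1, C11 and C9, C5 and C3. C1-C8 and C11-C9 are the ring double bonds of the bicycle. C3 and C5 are methylene carbons, joined to each other by a single bond.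

What stands on the product side? There are two molecules. One is `N#C[c:1]1[cH:8][cH:2][cH:11][c:9](-c2ccccc2)[cH:6]1`, a benzene ring with the cyano group on C1 and the phenyl group on C9, with C6 between these two carbons. The other is ethene, `[CH2:3]=[CH2:5]`, made of C3 and C5.

Which bonds are gone? Two bonds break: C2-C5 and C6-C3. Each bridgehead is parted from one methylene carbon.

Which bonds are new? No new pair of atoms is bonded on the product side. C3-C5 rises to a double bond. C2-C11, C2-C8, C9-C6 and C6-C1 gain double-bond character as bonds of the benzene ring. C11-C9 and C1-C8, drawn double in the reactant, become bonds of that ring too.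

A reaction energy is the difference between the separate, relaxed molecules of the two sides; the two levels differ in how the energy is computed, not in the structures: the geometries are those of B3LYP-D3(BJ)/def2-SVP; the comparison is of electronic energies in the gas phase.

The reaction energy of this step is 1.5 kcal/mol at B3LYP-D3(BJ)/def2-SVP, 4.2 kcal/mol at ωB97M-V/def2-TZVP; that is a shift of +2.7 kcal/mol.

For this class (149 counted steps), the shift has a median of +3.6 kcal/mol, eight of ten from +2.4 kcal/mol to +5.3 kcal/mol; this step is among those counted and lies inside that span.

As to a further step of the class, the class's rule gives that step's reaction energy at ωB97M-V/def2-TZVP as the one at B3LYP-D3(BJ)/def2-SVP plus 3.6 kcal/mol, usually to within 1.7 kcal/mol, that span's farthest reach from its median; what the margin covers is the shift's spread among the counted steps, not the error of either level.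

Applied to this step, the rule turns 1.5 kcal/mol into 5.1 kcal/mol (plus 3.6 kcal/mol), where ωB97M-V/def2-TZVP gives 4.2 kcal/mol; the difference, 0.9 kcal/mol, is inside the margin.

How often such an estimate holds was counted on some computed cases of the class; for further cases it may hold less often.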